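Student: Which bonds change when this ester-bearing ring meets this amide-bearing alkyne, and how high is the barrier?

Tutor: Let us read the drawings before any number. One molecule is a six-membered ring of two carbons and four nitrogens, `COC(=O)[c:6]1[n:8][n:9][cH:4][n:7][n:11]1`. Its carbon C6 carries the methyl ester group, and its carbon C4, across the ring, carries a hydrogen. Each of these two carbons has two ring nitrogens next to it: N8 and N11 flank C6, N9 and N7 flank C4. The other molecule is the alkyne `CN(C)C(=O)[C:2]#[CH:3]`. Its inner carbon C2 carries the dimethylamide group, and its end carbon C3 carries a hydrogen. The right-hand side of the step is drawn as `COC(=O)[C@@:6]12[N:8]=[N:9][C@@H:4]([N:7]=[N:11]1)[C:2](C(=O)N(C)C)=[CH:3]2`. The step drawn here, read from left to right, is a Diels-Alder reaction of an azine with an alkyne.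

Two bonds form: C6-C3 and C4-C2. The ester-bearing carbon meets the hydrogen-bearing end of the alkyne, and the hydrogen-bearing carbon of the ring meets the amide-bearing carbon. In the drawn product, three two-atom bridges join C6 and C4: N8 and N9, N11 and N7, C3 and C2. Each bridge is drawn with a double bond, and C6-N8, C6-N11, N9-C4 and N7-C4 are drawn as single bonds.

Now let us follow the path from the reactant end. Energies are given in electronic energy at B3LYP-D3(BJ)/def2-SVP in the gas phase and a barrier is counted from the complex of the two partners, unless something else is named. Throughout, by bond order is meant the Wiberg bond order in the IAO basis. Take the atom pairs C6 and C3, C4 and C2: 24% into the stretch of the path in which the bonds change, the electronic energy at B3LYP-D3(BJ)/def2-SVP in the gas phase stands at 19.0 kcal/mol above the complex of the two partners; C6-C3 is 2.35 Å long (bond order 0.15), C4-C2 is 2.43 Å long (0.13).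

Where does the transition state lie? The transition state is reached at 43% of the stretch of the path in which the bonds change.

How high does it stand? The climb comes out as a barrier of 22.5 kcal/mol above the complex of the two partners, in electronic energy at B3LYP-D3(BJ)/def2-SVP in the gas phase. Beside it stands a barrier of 23.3 kcal/mol above the complex of the two partners, in electronic energy at ωB97M-V/def2-TZVP//B3LYP-D3(BJ)/def2-SVP in the gas phase.

How far have the two forming bonds come at that point? At the transition state the two forming bonds stand, on average, at 31% of their change in bond order; under 40% counts as early and over 60% as late, so it is early; the per cent of the stretch measures something else, the place on the way. The path runs in one stage.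

Return to C6-C3 and C4-C2: 98% into the stretch of the path in which the bonds change, the electronic energy at B3LYP-D3(BJ)/def2-SVP in the gas phase stands at 22.3 kcal/mol below the complex of the two partners; C6-C3 is 1.55 Å long (bond order 0.98), C4-C2 is 1.54 Å long (0.97).

The point at 98% of that stretch is not the path's end: its energy stands 9.1 kcal/mol above the minimum at the product end of the path. The calculation gives the step a -31.4 kcal/mol reaction energy between the minima at the two ends of the path, in electronic energy at B3LYP-D3(BJ)/def2-SVP in the gas phase.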